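Let us put the step on the board and look at it together: `C1[C@H](O)[C@@H](CO)O[C@H]1n1cc(-c2ccc(s2)[C:3]#[CH:2])c(=O)[nH]c1=O.c1([N:1]=[N+:5]=[N-:8])ccc(OC)cc1>>O=c1[nH]c(=O)n([C@@H]2O[C@@H]([C@H](C2)O)CO)cc1-c1sc(-[c:3]2[cH:2][n:8][n:5][n:1]2-c2ccc(OC)cc2)cc1`. The forecaster reasoned that the azide and the alkyne would both have to bend away from linearity, and that this bending would be the main cost of the barrier. This is a cycloaddition of an azide to a terminal alkyne that gives the 1,5-triazole. In the product, C2-N8 and C3-N1 are the two new bonds. The forecaster was given the structures, the bonds that change, the method and what was asked, and no number.

We ask next how high this barrier stands. The forecaster judged that neither partner was strongly activated. It reasoned that the methoxy group and the thienyl ring should change the barrier only a little. The forecaster expected the attraction between the rings of the two partners to be lost at the saddle point, and that loss should add to the barrier. It expected a further small cost from aryl facing thienyl in this regiochemistry.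

Then we come to the two forming bonds. The forecaster expected C3-N1 to be the longer of the two at the saddle point. The forecaster reasoned that the aryl groups on C3 and N1 would hold that contact back. It argued that polarisation should point the same way. It expected the exposed and nucleophilic C2 to engage the electrophilic N8 readily. It thought the thienyl ring should ease positive character at C3.

Now we turn to the calculation. Both geometries and energies were obtained with OrbMol v2, a neural network potential. The potential imitates ωB97M-V/def2-TZVPD. Energies and geometries both carry a correction from a small network trained on like steps at the potential's target DFT level. Numbers mean gas-phase electronic energy, measured from the complex of the two partners. For the height of the step we write down an activation barrier of 30.5 kcal/mol. The blind forecast of 24.0 kcal/mol for the barrier proved 6.5 kcal/mol too low. Next to it on the board goes a reaction energy that comes to -56.8 kcal/mol, from start to end of the path. A single arrangement and conformer of the partners was followed, and a lower one may exist.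

We stay with the saddle point and ask how far the bonds have changed. Wiberg bond orders and charges are from GFN2-xTB. The two new bonds there show a C2-N8 bond order of 0.33 in the transition state and a C3-N1 bond order of 0.21. Beside them we note a C2-C3 bond order of 2.48 and an N5-N8 bond order of 2.04.

Lengths are what remain on our list. The product picture has a C2-N8 length of 1.36 Å at the path's product end and C3-N1 at 1.36 Å in the path's last minimum. At the saddle point the optimised structure has C2-N8 measuring 2.06 Å at the saddle. The forecast of 2.10 Å for C2-N8 proved 0.04 Å too long. For the other new bond, the same structure has C3-N1 measuring 2.20 Å at the saddle point. The forecast of 2.30 Å for C3-N1 lay 0.10 Å too long.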